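In `c1coc(-[c:9]2[n:10][n:7][cH:4][n:8][n:2]2)c1.C[C:11]#[CH:5]>>C[C:11]1=[CH:5][C@H:4]2[N:7]=[N:10][C@:9]1(c1ccco1)[N:2]=[N:8]2`, the bonds to be made are C9-C11 and C4-C5, and none has to be broken outright. The step drawn here, read from left to right, is a Diels-Alder reaction of an azine with an alkyne. The left side holds two molecules. The first is a tetrazine, a six-membered ring of four nitrogen and two carbon atoms, running C9, N10, N7, C4, N8, N2. C9 carries a furan ring, bound through the furan carbon next to the ring oxygen, and C4 carries a hydrogen. The second molecule is propyne: its terminal carbon C5 carries a hydrogen, and C11 carries a methyl group. The new bond C9-C11 joins the furan-bearing carbon to the methyl-bearing alkyne carbon, while C4-C5 joins the two hydrogen-bearing carbons. The right side holds one molecule, a bicyclic compound with C4 and C9 as bridgeheads and three two-atom bridges between them: C5 and C11, N7 and N10, N2 and N8. C11-C5, a triple bond in propyne, is a double bond in the product. N2-N8 rises to a double bond, and N10-N7 rises to a double bond. C9-N2, C9-N10, N8-C4 and N7-C4 each drop to a single bond. Both bridgeheads are drawn as stereocentres. A reaction energy here is the product side's energy less the reactant side's, taken between the separate, relaxed molecules of the two sides; throughout this class two molecules become one; everything here is at B3LYP-D3(BJ)/def2-SVP in the gas phase, the geometries and harmonic frequencies too. The electronic reaction energy of this step, -35.5 kcal/mol, becomes -32.2 kcal/mol with zero-point energy: the correction amounts to +3.3 kcal/mol. The correction is a change in zero-point energy, the energy that every vibration keeps even at absolute zero: where two molecules join, part of their translation and rotation turns into new vibrations, which add to the product side's zero-point energy. Over 30,156 computed steps of every class in which two molecules become one (up to 28 non-hydrogen atoms), the median of the corrections is +4.5 kcal/mol and four in five fall between +3.4 kcal/mol and +5.6 kcal/mol; for a step whose class is not counted, that gives the rule by the count of molecules: electronic reaction energy plus 4.5 kcal/mol, margin 1.1 kcal/mol. That margin comes from the classes counted, most of them cycloadditions, and holds less often outside them. +3.5 kcal/mol is the median correction of 182 counted steps of this one class; four in five of them lie from +3.0 kcal/mol to +3.9 kcal/mol; the step told here stands inside that range. Knowing the class sharpens the estimate: add 3.5 kcal/mol to the electronic reaction energy of a further step to reach the one with zero-point energy, margin 0.5 kcal/mol (how far that range reaches from its median: at least four in five of the counted steps stay within that margin); a margin here is on the correction alone, not on the reaction energy's own accuracy. Here the rule by the count of molecules yields -31.0 kcal/mol and the calculation -32.2 kcal/mol: a gap of 1.2 kcal/mol, outside that rule's margin of 1.1 kcal/mol. The class's rule yields -35.5 kcal/mol plus 3.5 kcal/mol, that is -32.0 kcal/mol, and leaves 0.2 kcal/mol to the computed -32.2 kcal/mol: inside the class's margin of 0.5 kcal/mol; of the two the class's rule lands nearer.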